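Take the reaction as drawn and read off what sits on the reacting atoms: `C[N+:2](C)([C@@H:8](c1ccccc1)[CH:4]=[CH2:7])[O-:6]>>C[N:2](C)[O:6][CH2:7]/[CH:4]=[CH:8]/c1ccccc1`. As drawn, from left to right, this step is a [2,3]-Meisenheimer rearrangement of an allylic amine oxide. What does N2 carry in the reactant? It bears two methyl groups, the oxygen O6 and the carbon C8, with a formal positive charge on N2 and a formal negative charge on O6. And C8? There you find a phenyl group, one hydrogen and a vinyl group, whose inner carbon is C4 and whose methylene end is C7; C8 is a stereocentre, drawn with a defined configuration. Now turn to the product. What has become of the formal charges? You will find none there. Which bonds must change? C8-N2 breaks and C7-O6 forms, and the chain now runs from the dimethylamino nitrogen N2 through O6 to the methylene carbon C7. C7-C4 drops to a single bond, and C4-C8 rises to a double bond. That double bond is drawn trans, with the phenyl group on C8 and C7 on C4 on opposite sides. The geometries are those optimised in the gas phase, and a solvent model enters by single-point energies on them; the zero of every barrier is the reactant at its lowest located minimum; the barriers told here are electronic energies, all at B3LYP-D3(BJ)/def2-SVP. This step has a barrier of 8.3 kcal/mol in a conductor-like polarizable continuum model of acetonitrile and one of 7.5 kcal/mol in the SMD (solvation model based on density) continuum model of acetonitrile: a change of -0.8 kcal/mol. Among the steps counted for the class, 43 in all, a median shift of -1.0 kcal/mol is found, and a span of -1.5 kcal/mol to -0.8 kcal/mol for eight of ten; this step belongs to those counted and lies at the upper edge of that span. Where a further step of this class comes in, the barrier in the SMD model of acetonitrile is estimated as the one in the conductor-like model of acetonitrile less 1.0 kcal/mol, plus or minus 0.5 kcal/mol, the span's greatest distance from the median; what the margin covers is the shift's spread among the counted steps, not a model's error. Taking this step as the case, 8.3 kcal/mol less 1.0 kcal/mol is 7.3 kcal/mol, beside 7.5 kcal/mol computed in the SMD model of acetonitrile; the gap, 0.2 kcal/mol, lies inside the margin; had nothing been taken off, 0.8 kcal/mol would lie between the two. On the same geometries the more reliable ωB97M-V/def2-TZVP puts this step's gas-phase barrier 9.5 kcal/mol higher than B3LYP-D3(BJ)/def2-SVP does.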